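Let me start from what is drawn: `CO[C:6](=[S:2])[O:9][c:1]1ccc(Cl)cc1>>CO[C:6]([S:2][c:1]1ccc(Cl)cc1)=[O:9]`. C1-S2 has to form and C1-O9 has to break. So the aryl ring leaves O9 and ends up on S2. As drawn, from left to right, this step is a 1,3 shift of an aryl group from oxygen to sulfur in O-aryl thiono compounds.

Now the atom in the middle. C6 is bonded to both O9 and S2 on each side of the arrow. O9-C6 rises to a double bond. C6-S2 drops to a single bond. The methoxy group on C6 stays where it is. The chlorine stays para to C1. Nothing leaves and nothing joins, so the product is an isomer of the reactant.

I have two things to settle. How high is the saddle point between these two structures? And how far does that number differ from level to level? I fix the geometries before anything else. The saddle point and the minima on both sides were optimised at B3LYP-D3(BJ)/def2-SVP. Every other level is a single point on those geometries. Unless something else is named, an energy here is an electronic energy at B3LYP-D3(BJ)/def2-SVP in the gas phase and a barrier is counted from the reactant at its lowest located minimum.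

I take the shifts before the barriers themselves. I begin with the level whose name stands closest to the geometry's own. Going from B3LYP-D3(BJ)/def2-SVP to B3LYP/def2-SVP//B3LYP-D3(BJ)/def2-SVP, in electronic energy in the gas phase, moves the barrier, counted from the reactant at its lowest located minimum, by 0.1 kcal/mol: the two values count as about the same. The next level keeps that name and carries another basis set. Going from B3LYP-D3(BJ)/def2-SVP to B3LYP/6-31G(d)//B3LYP-D3(BJ)/def2-SVP, in electronic energy in the gas phase, lowers the barrier, counted from the reactant at its lowest located minimum, by 1.2 kcal/mol (this shift includes the effect of dropping the dispersion correction). Now a level with a different name. Going from B3LYP-D3(BJ)/def2-SVP to PBE0-D3(BJ)/def2-TZVP//B3LYP-D3(BJ)/def2-SVP, in electronic energy in the gas phase, lowers the barrier, counted from the reactant at its lowest located minimum, by 1.3 kcal/mol. Two more names remain, and I take them one at a time. Going from B3LYP-D3(BJ)/def2-SVP to M06-2X/6-311+G(d,p)//B3LYP-D3(BJ)/def2-SVP, in electronic energy in the gas phase, raises the barrier, counted from the reactant at its lowest located minimum, by 3.2 kcal/mol. Then the final one. Going from B3LYP-D3(BJ)/def2-SVP to ωB97X-D/def2-SVP//B3LYP-D3(BJ)/def2-SVP, in electronic energy in the gas phase, raises the barrier, counted from the reactant at its lowest located minimum, by 4.1 kcal/mol.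

Now the barriers, in the same order. My starting value is a barrier of 44.1 kcal/mol above the reactant at its lowest located minimum, in electronic energy at B3LYP-D3(BJ)/def2-SVP in the gas phase. Beside it stands a barrier of 44.2 kcal/mol above the reactant at its lowest located minimum, in electronic energy at B3LYP/def2-SVP//B3LYP-D3(BJ)/def2-SVP in the gas phase. With the other basis set, I get a barrier of 42.9 kcal/mol above the reactant at its lowest located minimum, in electronic energy at B3LYP/6-31G(d)//B3LYP-D3(BJ)/def2-SVP in the gas phase. Then comes a barrier of 42.8 kcal/mol above the reactant at its lowest located minimum, in electronic energy at PBE0-D3(BJ)/def2-TZVP//B3LYP-D3(BJ)/def2-SVP in the gas phase. Next I write down a barrier of 47.3 kcal/mol above the reactant at its lowest located minimum, in electronic energy at M06-2X/6-311+G(d,p)//B3LYP-D3(BJ)/def2-SVP in the gas phase. I close the row with a barrier of 48.2 kcal/mol above the reactant at its lowest located minimum, in electronic energy at ωB97X-D/def2-SVP//B3LYP-D3(BJ)/def2-SVP in the gas phase.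

One question is left. What energy separates the two ends of the step, the thiono structure and the product with its new carbonyl group? I go through the levels once more, in the same order. The calculation gives a reaction energy that comes to -13.3 kcal/mol between the reactant and the product, each at its lowest located minimum, in electronic energy at B3LYP-D3(BJ)/def2-SVP in the gas phase. Beside it stands a reaction energy that comes to -13.2 kcal/mol between the reactant and the product, each at its lowest located minimum, in electronic energy at B3LYP/def2-SVP//B3LYP-D3(BJ)/def2-SVP in the gas phase. With the other basis set, I get a reaction energy that comes to -13.6 kcal/mol between the reactant and the product, each at its lowest located minimum, in electronic energy at B3LYP/6-31G(d)//B3LYP-D3(BJ)/def2-SVP in the gas phase. Then comes a reaction energy that comes to -15.8 kcal/mol between the reactant and the product, each at its lowest located minimum, in electronic energy at PBE0-D3(BJ)/def2-TZVP//B3LYP-D3(BJ)/def2-SVP in the gas phase. Next I write down a reaction energy that comes to -13.9 kcal/mol between the reactant and the product, each at its lowest located minimum, in electronic energy at M06-2X/6-311+G(d,p)//B3LYP-D3(BJ)/def2-SVP in the gas phase. I close this row with a reaction energy that comes to -13.1 kcal/mol between the reactant and the product, each at its lowest located minimum, in electronic energy at ωB97X-D/def2-SVP//B3LYP-D3(BJ)/def2-SVP in the gas phase.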